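A: The forecaster pictured the cyano carbon handed from carbon to nitrogen in a single event. It reasoned that nothing in the gas phase would open an ionic or radical alternative below that.

B: Before its reasons, what do the drawings themselves say?

A: The reactant is `C[C@@:5]1([CH2:6][C:4]#N)C[NH:1]1`, a three-membered ring in which N1 is bonded to C5. C5 also bears a methyl group and the methylene C6, and C6 holds the cyano carbon C4. The product is `C[C:5](C[NH:1][C:4]#N)=[CH2:6]`. Between the two drawings C4-N1 forms, C6-C4 breaks and C5-N1 breaks, and C5-C6 rises to a double bond. The reacting atoms N1, C5, C6 and C4 make a ring of four.

B: What did the forecaster argue about the height of the barrier?

A: The forecaster reasoned that opening the small ring would help and that the methyl group on C5 should support the developing double bond. It thought the cyano group would migrate readily, since C4 could bend toward N1 while keeping its triple bond. It reasoned that the lone pair on N1 could reach for C4 and would soften the penalty of a four-centre shift. The forecaster judged that cleaving two single bonds at once would remain costly, so it expected a high barrier all the same.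

B: And the look of the saddle point?

A: The forecaster expected a central transition state. It pictured the forming bond as still long there, and it expected the breaking carbon-carbon bond to be clearly stretched.

B: Then the calculation. Whose numbers are these?

A: That comes before anything else.

The energies at ωB97X-D3/def2-TZVP are electronic energies in the gas phase, each side as the set optimised it: the energies and the saddle point come from the data set of Grambow, Pattanaik and Green, which checked that the motion of the imaginary mode fits the bonds that change and reports no path followed down from the saddle point. Ours, at B3LYP-D3(BJ)/def2-SVP on the set's geometries, are the bond orders (Wiberg, IAO basis), the IAO charges and any energy named at that level.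

B: Geometry before energy. What does the four-membered ring look like?

A: The saddle point shows lengths of 1.49 Å for C4-N1 and 1.65 Å for C6-C4 and 1.83 Å for C5-N1 at the transition state. For reference, the calculation gives C6-C4 at 1.46 Å in the reactant and C5-N1 at 1.46 Å. The new bond comes out with C4-N1 at 1.33 Å in the product.

B: How far has each bond come in bond order?

A: On the two bonds to C4: C4-N1 stands at 71% of its change in bond order at the transition state, and C6-C4 stands at 30% of its change in bond order. On the ring bond: C5-N1 stands at 54% of its change in bond order. Over all three, the three forming and breaking bonds have made 52% of their change in bond order on average.

B: Does the charge on nitrogen differ between the pictures?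

A: The calculation gives -0.43 e on N1 in the reactant, and then -0.30 e on N1 at the transition state.

B: Now the energies.

A: The calculation gives a barrier of 72.1 kcal/mol above the reactant. The two sides stand apart by a reaction energy that comes to 0.1 kcal/mol. For the way back it gives a 72.0 kcal/mol reverse barrier above the product.

B: Item by item, then. The barrier?

A: On the barrier: the blind forecast of 43.0 kcal/mol for the barrier came out 29.1 kcal/mol too low.

B: The position of the saddle point?

A: On that: the blind forecast that the transition state would be central holds: the saddle point is central.

B: And the two lengths at C4?

A: On the forming bond: the blind forecast of 2.05 Å for C4-N1 at the transition state came out 0.56 Å too long. On the breaking carbon-carbon bond: the forecast of 2.00 Å for C6-C4 came out 0.35 Å too long.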